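How far along its path does the saddle point of this step lie, and where does that place it among the steps of its class?

Read from the structures as drawn, `C[C@@:3]1(c2ccccc2F)[CH:7]=[CH:9][O:1]1>>C/[C:3](c1ccccc1F)=[CH:7]/[CH:9]=[O:1]`, C3 carries a methyl group and a fluorophenyl group besides its two ring bonds. The fluorine stands on the phenyl carbon next to the one joined to C3. C7 and C9 each carry one hydrogen and no other group, and O1 carries no group at all. C7 is bonded to C3, so the methyl and fluorophenyl groups sit next to C7, and C9 is one atom further along the ring. The reactant has a ring of four atoms, running from O1 to C3, on to C7, on to C9 and back to O1. C3 has four different neighbours in this ring compound, and the structure is drawn with a defined configuration there.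

The step drawn here, read from left to right, is a four-electron ring opening of a 2H-oxete.

In the reactant the one double bond outside the phenyl ring is C9-C7, and O1 is held by single bonds to C3 and C9. The product is an open chain of the same four atoms, in the row C3, C7, C9, O1, with a double bond at each end of the row and a single bond in its middle. O1-C3 breaks, and it is the one bond lost from the drawn structure. O1-C9 rises to a double bond. C7-C3 rises to a double bond. C9-C7 drops to a single bond. So three bonds change their order, and each of these three joins atoms already bonded in the reactant. C9 becomes the carbon of an aldehyde group, with O1 as its oxygen and its hydrogen still in place. C3 ends with three neighbours: the methyl carbon, the phenyl carbon and C7. The bonds of the methyl group and of the fluorophenyl group stand outside the list of bonds that change, and both groups stay on C3 from one end of the step to the other.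

A bond's progress is the share made of its change in Wiberg bond order from end to end of the path; the energies, electronic, in the gas phase, at B3LYP-D3(BJ)/def2-SVP, count from the minimum at the reactant end of the path. The step has a barrier of 26.4 kcal/mol and a reaction energy of -25.4 kcal/mol. The saddle point has O1-C3 at 2.06 Å (bond order 0.43). At the saddle point the breaking bond has come 56% of its way; its class, 209 steps computed alike, has a median of 48%, with eight of ten from 45% to 57%: this step lies at the upper edge of that span, within a point of its end. Up to a reaction energy of -27.6 kcal/mol, their median, these steps make up the more downhill half, with saddle points at a median of 48%; the other half at 50%: 2 points apart, the more downhill half the less far along, but step by step the tie is weak (a correlation of +0.23 between reaction energy and progress; under +0.50): in this class the two halves do not part clearly; this step is of the less downhill half. Three classes computed alike, in the order of their median reaction energies, each with that median and with the median of how far the bonds have come at its saddle points: 118 steps of the kind a 1,3-dipolar cycloaddition of a nitrile oxide to an alkyne: -76.2 kcal/mol, 18%; this step's own class, 209 steps: -27.6 kcal/mol, 48%; 46 steps of the kind a 1,3-shift of a silyl group from nitrogen to oxygen: +9.2 kcal/mol, 51%. In this step's class the bonds have come within 9 points of the class's median in eight of ten or more of the steps: so much to allow for on a next step of the class.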